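`N[CH:8]([C-:4]=[NH2+:3])[C:7](=O)O`

An amino group and a carboxylic acid group sit on C8, next to C4, which is double-bonded to N3, in the step drawn as `N[CH:8]([C-:4]=[NH2+:3])[C:7](=O)O>>N/[CH:8]=[C:4](\[C:7](=O)O)[NH2:3]`.

In this step a carbon-carbon bond forms, a carbon-carbon bond breaks, a carbon-carbon single bond becomes a double bond and a carbon-nitrogen double bond becomes a single bond; the steps of its class, steps that start from one molecule, taken from a public data set and computed anew, all share this pattern of bonds between the same elements.

The sorting looks at the changing bonds and at which of them share an atom, at nothing beyond in the molecule; the members hold up to 10 non-hydrogen atoms.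

What else does the drawing carry at these atoms? C8 has a hydrogen as its fourth neighbour, and C7 is the carbon of the carboxylic acid group. C4 has two neighbours, C8 and N3, and bears no hydrogen; it carries the formal negative charge. N3 bears two hydrogens and the formal positive charge, and the molecule as a whole is neutral.

Which bonds change between these atoms? The carboxylic acid group changes its point of attachment from C8 to C4: C7-C8 breaks and C7-C4 forms. C4-N3 drops to a single bond, and C4-C8 rises to a double bond. At the saddle point, three of the four labelled atoms form a ring, and the fourth lies outside it.

What is new in the product? It carries no formal charge. C4 now bears the carboxylic acid group and N3 as an amino group, and C8, doubly bound to C4, bears an amino group and a hydrogen.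

Geometries from B3LYP-D3(BJ)/def2-SVP; on them electronic energies in the gas phase, barriers from the minimum at the reactant end of the path.

The barrier of this step: 29.2 kcal/mol at B3LYP/def2-SVP; 29.4 kcal/mol at B3LYP-D3(BJ)/def2-SVP; the move, +0.2 kcal/mol. Among the 137 steps of its class computed alike the median move is +0.2 kcal/mol; between -0.4 kcal/mol and +0.6 kcal/mol lie eight of ten: this step lies inside that span. In the median the class hardly moves, by +0.2 kcal/mol: what matters is the allowance; for a next step of this class computed alike, add the class's median to its barrier at B3LYP/def2-SVP and allow 0.6 kcal/mol either way for the barrier at B3LYP-D3(BJ)/def2-SVP: eight of ten or more of the counted steps lay inside. For this step the sum of 29.2 kcal/mol and the median is 29.4 kcal/mol; the barrier at B3LYP-D3(BJ)/def2-SVP is 29.4 kcal/mol, 0.0 kcal/mol away, within the allowance; without the median the distance is 0.2 kcal/mol. This step belongs to the 137 steps counted.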